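Question: for the addition of `C=C1CC1O` to `CC=O`, how does the computed barrier differ between the levels applied to the same optimised structures?

Start from the structures as drawn, `C[CH:9]=[O:2].C=[C:8]1C[CH:5]1[OH:3]>>C=[C:8](C[CH:5]=[O:3])[CH:9](C)[OH:2]`. In `C[CH:9]=[O:2]` the carbonyl carbon C9 carries a methyl group and is doubly bonded to O2. In `C=[C:8]1C[CH:5]1[OH:3]` a three-membered carbon ring holds C8, which bears an exocyclic methylene group, and C5, which bears the hydroxyl group made of O3 and H3. C8 and C5 are direct neighbours in that ring.

The product `C=[C:8](C[CH:5]=[O:3])[CH:9](C)[OH:2]` tells which bonds must change. C9-C8 forms and O2-H3 forms. C8-C5 breaks, so the small ring opens, and O3-H3 breaks. C5-O3 rises to a double bond, giving an aldehyde at C5. C9-O2 drops to a single bond, giving an alcohol at C9. At the saddle point the reacting atoms H3, O2, C9, C8, C5 and O3 form a ring of six atoms.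

The saddle point and the minima were optimised at B3LYP-D3(BJ)/def2-SVP; the other levels are single points on those structures. What does each change of level do to the barrier, and what is the part of the dispersion term?

The convention comes before any energy: barriers are counted from the separated molecules; unless something else is named they are given in electronic energy, in the gas phase, at B3LYP-D3(BJ)/def2-SVP.

As for the dispersion term, at B3LYP-D3(BJ)/def2-SVP, in electronic energy, the D3(BJ) dispersion term lowers the barrier, counted from the separated molecules, by 6.2 kcal/mol.

For the second change of level, in electronic energy in the gas phase, the change from B3LYP-D3(BJ)/def2-SVP to ωB97M-V/def2-TZVP//B3LYP-D3(BJ)/def2-SVP raises the barrier, counted from the separated molecules, by 9.8 kcal/mol.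

Now the barriers themselves: with the saddle point and the minima on both sides kept as optimised at B3LYP-D3(BJ)/def2-SVP, the barrier in electronic energy above the separated molecules in the gas phase comes to 18.5 kcal/mol at B3LYP-D3(BJ)/def2-SVP, 24.7 kcal/mol at B3LYP/def2-SVP and 28.3 kcal/mol at ωB97M-V/def2-TZVP.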